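Methyl member: `C[C@H]1C[C@@H:9]2[CH:8]=[N:1][C@@:2]1(C)[N:7]=[N:5]2>>C[C@H]1C[CH:9]=[CH:8][N:1]=[C:2]1C.[N:5]#[N:7]`. Trifluoroacetyl member: `C[C@:2]12[C@@H](C(=O)C(F)(F)F)C[C@H:9]([CH:8]=[N:1]1)[N:5]=[N:7]2>>C[C:2]1=[N:1][CH:8]=[CH:9]C[C@@H]1C(=O)C(F)(F)F.[N:5]#[N:7]`. One class holds both reactions shown: taken from left to right as drawn, either one is a retro-Diels-Alder loss of dinitrogen from the bridged adduct of an azine and an alkene or allene.

Same in both: the left-hand side is one bridged bicyclic molecule, with C2 and C9 as bridgeheads and three two-atom bridges between them. C2 also carries a methyl group. One bridge is N1 and C8, double-bonded to each other, with N1 on C2 and C8 on C9. The second is N7 and N5, again double-bonded, with N7 on C2 and N5 on C9. The third is two unlabelled ring carbons: a methylene next to C9, and next to C2 a carbon with one hydrogen and one substituent.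

Each right-hand side is two molecules: a six-membered ring holding one nitrogen, and dinitrogen.

Bond changes, the same for both members: C2-N7 and N5-C9 break. N5 and N7 make up the dinitrogen, and N7-N5 is a triple bond there. In the ring, C2-N1 rises to a double bond, C8-N1 drops to a single bond, and C9-C8 rises to a double bond.

The one changed group is the substituent on the unlabelled carbon next to C2: the methyl member has a methyl group there, and the trifluoroacetyl member has a trifluoroacetyl group, attached through its carbonyl carbon. On both sides of each reaction, the group sits on that same carbon, next to C2. That carbon is outside the set of atoms whose bonds change.

The reaction energies compared are electronic ones, for the gas phase; right-hand side less left-hand side, taken between the separate, relaxed molecules of the two sides: that is either member's reaction energy; lower means more negative or less positive, and a lower member is named only where the two differ by more than 1.0 kcal/mol; structures are not part of the comparison: reactants and products are those optimised at B3LYP-D3(BJ)/def2-SVP for both levels.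

At M06-2X/def2-TZVP, -36.5 kcal/mol is computed as the reaction energy of the methyl member, -38.5 kcal/mol as that of the trifluoroacetyl member, so that the trifluoroacetyl member lies 2.0 kcal/mol lower.

At ωB97M-V/def2-TZVP the methyl member shows a reaction energy of -34.5 kcal/mol, the trifluoroacetyl member one of -36.2 kcal/mol; the difference comes to 1.7 kcal/mol, and the lower value belongs to the trifluoroacetyl member.

The trifluoroacetyl member's reaction energy less the methyl member's equals the energy of an exchange on paper, in which the trifluoroacetyl member's reaction runs forwards and the methyl member's backwards.

On going from M06-2X/def2-TZVP to ωB97M-V/def2-TZVP the reaction energy of the methyl member shifts by +2.0 kcal/mol, the one of the trifluoroacetyl member by +2.3 kcal/mol; the difference between the two changes by 0.3 kcal/mol, from -2.0 kcal/mol to -1.7 kcal/mol.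

The count for this class covers 416 pairs built from 385 reactions: by size, reaction energies shift by 2.0 kcal/mol in the median and differences change by 0.2 kcal/mol; eight in ten differences change by no more than 0.3 kcal/mol; 201 pairs can be ranked at M06-2X/def2-TZVP, and at ωB97M-V/def2-TZVP the ranking is unchanged in 183, reversed in none and lost, as too close, in 18; the pairs counted for the class include this pair.

Given a further pair from this class, the difference at ωB97M-V/def2-TZVP can be put equal to the one at M06-2X/def2-TZVP, a rule that is off by 0.3 kcal/mol or less eight times out of ten; in 183 of the 201 ranked pairs the lower member stays the same; for a single reaction energy the median shift is 2.0 kcal/mol: at least twice a difference's 0.2 kcal/mol; what is measured is the change of level, not the error of either level.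

This pair: a change of 0.3 kcal/mol in the difference, within the 0.3 kcal/mol that covers eight pairs in ten; and the trifluoroacetyl member keeps the lower reaction energy from M06-2X/def2-TZVP to ωB97M-V/def2-TZVP.

How often such an estimate holds was counted on some computed cases of the class; for further cases it may hold less often.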